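`[H]/N=[C:5](\[O:8]O)[NH:1][C:9](C)=O`

Three bonds are at issue, C9-O8 to be made, N1-C9 and C5-O8 to be broken, in the step `[H]/N=[C:5](\[O:8]O)[NH:1][C:9](C)=O>>C[C:9](=O)[O:8]O.N=[C:5]=[NH:1]`. By its class are meant the steps of two public data sets, computed anew, that share its pattern of bonds formed, broken and changed in order between the same elements.

The reactant, `[H]/N=[C:5](/[NH:1][C:9](C)=O)[O:8]O`, is built around C5, a carbon with three neighbours. It carries a double bond to an unlabelled nitrogen that bears one hydrogen, a single bond to O8 and a single bond to N1. O8 is the inner oxygen of a hydroperoxy group, whose outer oxygen ends in a hydrogen. N1 bears one hydrogen and links C5 to C9. C9 is the carbonyl carbon of an acetyl group: it has a double bond to an unlabelled oxygen and a single bond to a methyl group. As drawn, O8 and C9 share no bond, and the path between them runs through C5 and N1. All three species of the step are neutral as drawn.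

In the step, C9-O8 forms, N1-C9 breaks and C5-O8 breaks, so the hydroperoxy group passes from C5 to C9 as a unit. N1-C5 rises to a double bond. At the saddle point the reacting atoms C5, O8, C9 and N1 form a ring of four atoms. C9 now bears the hydroperoxy group in place of N1, which gives peroxyacetic acid, `CC(=O)OO`. C5 now carries two double bonds, one to N1 and one to the unlabelled nitrogen, which gives carbodiimide, `N=C=N`, with one hydrogen on each nitrogen.

Geometries from B3LYP-D3(BJ)/def2-SVP; on them electronic energies in the gas phase, barriers from the minimum at the reactant end of the path. This step's barrier is 49.6 kcal/mol at B3LYP/def2-SVP and 49.4 kcal/mol at B3LYP-D3(BJ)/def2-SVP: it moves by -0.2 kcal/mol. For that change the class's median is -0.3 kcal/mol over 143 steps computed alike; eight of ten lie between -1.0 kcal/mol and +0.3 kcal/mol; this step lies inside that span. The class's median move, -0.3 kcal/mol, is small: what counts on a next step of this class computed alike is the allowance: the barrier at B3LYP/def2-SVP with the median added came within 0.7 kcal/mol of the barrier at B3LYP-D3(BJ)/def2-SVP in eight of ten or more of these steps. For this step the sum is 49.3 kcal/mol and the barrier at B3LYP-D3(BJ)/def2-SVP 49.4 kcal/mol: 0.1 kcal/mol apart, within the allowance; taken as it is, the barrier at B3LYP/def2-SVP misses that at B3LYP-D3(BJ)/def2-SVP by 0.2 kcal/mol; this step is one of the 143 steps counted.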